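`C[c:12]1[n:6][cH:5][n:4](O)[c:11]1N>>C[C@@:12]1(/[C:11](N)=[N:4]/O)[N:6]=[CH:5]1` is the first reaction and `C=C1C[N:9](C)[CH2:8]O1>>C=C1C[N@@H+:9](C)[CH-:8]O1` is the second reaction. Which has the higher barrier in electronic energy, the contraction of the hydroxyimidazole ring to an azirine or the shift of a hydrogen from carbon to nitrogen in the oxazolidine, and what becomes of the gap between the two once the count reaches free energy?

I start with the first reaction. The reactant is `C[c:12]1[n:6][cH:5][n:4](O)[c:11]1N`. I see one ring of five atoms, an imidazole. I walk round it: C12, N6, C5, N4, C11, and back to C12. C12 bears a methyl group. C5 bears a hydrogen. N4 bears a hydroxyl group. C11 bears an amino group. N6 bears nothing outside the ring. I note the bonds to hydrogen while I am here: three in the methyl group, one at C5, one in the hydroxyl group, two in the amino group.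

Now the product, `C[C@@:12]1(/[C:11](N)=[N:4]/O)[N:6]=[CH:5]1`. The ring of five is gone. A ring of three atoms stands in its place, an azirine. Its members are C12, N6 and C5. I commit to the bonds. C12-C5 forms. N4-C5 breaks. With that cut, N4 and C11 leave the ring and hang from C12 as a side chain. C11-C12 drops to a single bond. N4-C11 rises to a double bond. C5 and N6 are joined by a double bond in the small ring. C11 still has its amino group, N4 still has its hydroxyl group, and the two atoms make up an amidoxime group. C12 now has four different neighbours: the methyl group, C11, N6 and C5. It is drawn as a stereocentre. The double bond from C11 to N4 is drawn with a defined arrangement too. Every hydrogen sits on the same atom at the end as at the start.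

I turn to the second reaction. The reactant is `C=C1C[N:9](C)[CH2:8]O1`. Again I see one ring of five atoms, here an oxazolidine, with one oxygen and one nitrogen in it. N9 is the ring nitrogen and bears a methyl group. C8 is the methylene carbon between N9 and the ring oxygen. H8 is one of the two hydrogens on C8. On the other side of the oxygen sits a ring carbon with an exocyclic methylene group. One further ring methylene group links that carbon to N9. I note the bonds to hydrogen again: two in the exocyclic methylene group, two in the ring methylene group beside it, three in the methyl group on N9, two at C8.

Now its product, `C=C1C[N@@H+:9](C)[CH-:8]O1`. The ring is intact. I commit to the bonds. N9-H8 forms. C8-H8 breaks. N9 and C8 are neighbours, and H8 steps from one to the other. N9 ends with four bonds and a formal positive charge. C8 ends with three bonds and a formal negative charge. Both charges are new; the reactant is drawn with none. N9 is drawn as a stereocentre.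

I set the two drawings side by side. They are alike in several things. Each starts from a ring of five atoms with nitrogen in it. Each carries a methyl group. Each keeps all its atoms in one molecule. They part in many things. One rebuilds its ring skeleton and trades a ring of five for a ring of three; the other keeps its skeleton untouched. One ends free of formal charges; the other ends with two. One carries a hydroxyl and an amino group; the other carries an exocyclic methylene group and a ring oxygen. Reading the lists of changing bonds, in the second reaction a hydrogen is among the atoms whose bonds form or break, in the first reaction none is; both start from one molecule and end as one.

Each barrier is counted from the minimum at the reactant end of the path; all stand at ωB97M-V/def2-TZVP on geometries from B3LYP-D3(BJ)/def2-SVP in the gas phase. Temperature 298.15 K; zero-point and thermal terms from a frequency calculation at B3LYP-D3(BJ)/def2-SVP. The first reaction's barrier in kcal/mol: electronic energy 85.7; with zero-point energy 82.8; enthalpy 82.7; free energy (harmonic, 1 atm) 83.2; free energy (low modes after Grimme, 1 M) 83.0. From electronic energy to free energy, the second reaction's barrier in kcal/mol reads 81.4 (electronic energy), 77.6 (zero-point energy added), 77.8 (enthalpy), 77.2 (free energy, harmonic, 1 atm), 77.3 (free energy, low modes after Grimme, 1 M). A move of the standard state from 1 atm to 1 M changes neither free-energy barrier: one species goes in and one saddle point comes out in each reaction. The low modes' treatment after Grimme moves the first reaction's barrier by about -0.2 and the second's by about +0.2 kcal/mol in the last step, apart from the standard state.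

For the ring contraction and the hydrogen shift side by side, adding zero-point energy moves the second reaction's barrier by -3.8 and the first reaction's by -2.9 kcal/mol: the second reaction's step is the lower by 0.9 kcal/mol. With the bonds to hydrogen counted off the drawings, the first reaction has seven modes above 2,500 cm-1 in the reactant and seven at the saddle point; the second has nine and eight; in both the first count equals the number of bonds to hydrogen atoms. Splitting the stretches of the bonds to hydrogen from everything beside them, of the two zero-point steps the modes above 2,500 cm-1 give +0.2 in the first reaction and -3.8 kcal/mol in the second, 4.0 kcal/mol apart, the lower in the second reaction; all other modes together give -3.1 in the first and 0.0 kcal/mol in the second. Hydrogen moves in one of my two reactions and stays put in the other, and as in 79 of 100 pairs of this kind, the reaction with a hydrogen among the atoms whose bonds form or break has the lower zero-point step. The modes above 2,500 cm-1 are the stretches of the bonds to hydrogen; in the second reaction the one such bond that breaks has no stretch of that kind at the saddle point: it has become the motion over the barrier, which carries no zero-point energy: so the second reaction's barrier with zero-point energy falls. Next I place the ring contraction among its kin, where among the 5,257 reactions from one molecule with no hydrogen among the atoms whose bonds form or break the zero-point step has a median of -1.9 and its first and last tenth at -3.3 and -0.8 kcal/mol: the first reaction's, -2.9 kcal/mol, lies between these two tenths. The hydrogen shift has kin of its own, and among the 624 reactions from one molecule, where a hydrogen goes from carbon to nitrogen, the zero-point step has a median of -3.9 and its first and last tenth at -4.9 and -3.1 kcal/mol: the second reaction's, -3.8 kcal/mol, lies between these two tenths. Back to azirine formation against hydrogen shift, in electronic energy the first reaction's barrier is the higher by 4.3 kcal/mol, in free energy (low modes after Grimme, 1 M) by 5.7 kcal/mol: the gap has grown by 1.4 kcal/mol.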